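`CC[S@:1](=O)c1cccc(F)c1.C[C:8](=[O:7])[O:4][OH:5]`

Start with what sits on the reacting atoms. S1 carries an ethyl group, a benzene ring with a fluorine meta to the sulfur, and one oxygen. In the peracid, O5 carries H5 and is joined to O4, and O4 is joined to C8, which bears a methyl group and the carbonyl oxygen O7. The step as drawn is `CC[S@:1](=O)c1cccc(F)c1.C[C:8](=[O:7])[O:4][OH:5]>>CC[S@:1](=O)(c1cccc(F)c1)=[O:5].C[C:8]([OH:7])=[O:4]`. The step drawn here, read from left to right, is an oxidation of a sulfoxide to a sulfone by a peracid. The S1-O5 bond forms, the O5-O4 and O5-H5 bonds break, and the H5-O7 bond forms.

The forecaster reasoned that a sulfur already bearing one oxygen would be a poorer nucleophile than the sulfur of a sulfide. The forecaster thought the meta fluorine would lower the donor ability of sulfur a little. It expected the ethyl group to push back too little density to offset this. The forecaster expected a barrier clearly higher than for a sulfide, since no solvent would help the polarized transition state. The forecaster reasoned that the step would trade a weak oxygen-oxygen single bond for a strong sulfur-oxygen bond. It expected the proton shift to cost essentially nothing and the whole step to run downhill.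

Now for numbers: energies are given in electronic energy at ωB97M-V/def2-TZVP//B3LYP-D3(BJ)/def2-SVP in the gas phase, unless something else is named, and a barrier is counted from the separated molecules. The calculation gives a 17.8 kcal/mol barrier in electronic energy above the separated molecules at ωB97M-V/def2-TZVP//B3LYP-D3(BJ)/def2-SVP in the gas phase. On the height of the climb: the blind forecast of 21.0 kcal/mol for the barrier in electronic energy above the separated molecules at ωB97M-V/def2-TZVP//B3LYP-D3(BJ)/def2-SVP in the gas phase came out 3.2 kcal/mol too high.

Zero-point energy is the first correction, and with it the saddle point stands at a 17.6 kcal/mol barrier in electronic energy with zero-point energy above the separated molecules at ωB97M-V/def2-TZVP//B3LYP-D3(BJ)/def2-SVP in the gas phase. Enthalpy comes next with a 17.7 kcal/mol barrier in enthalpy above the separated molecules at ωB97M-V/def2-TZVP//B3LYP-D3(BJ)/def2-SVP in the gas phase. Free energy brings a 28.7 kcal/mol barrier in free energy (harmonic, 1 atm) above the separated molecules at ωB97M-V/def2-TZVP//B3LYP-D3(BJ)/def2-SVP in the gas phase. Going from electronic energy to free energy (harmonic, 1 atm) at B3LYP-D3(BJ)/def2-SVP in the gas phase raises the barrier, counted from the separated molecules, by 10.9 kcal/mol. Treating the low modes differently gives a 30.4 kcal/mol barrier in free energy (low modes after Grimme, 1 atm) above the separated molecules at ωB97M-V/def2-TZVP//B3LYP-D3(BJ)/def2-SVP in the gas phase.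

The standard state of a free energy for a dissolved species is the fixed concentration to which every molecule is referred. Changing the standard state brings a 26.8 kcal/mol barrier in free energy (harmonic, 1 M) above the separated molecules at ωB97M-V/def2-TZVP//B3LYP-D3(BJ)/def2-SVP in the gas phase. The same change on the low-mode number brings a 28.5 kcal/mol barrier in free energy (low modes after Grimme, 1 M) above the separated molecules at ωB97M-V/def2-TZVP//B3LYP-D3(BJ)/def2-SVP in the gas phase.

Now keep the geometries and change the method. With the saddle point and the minima on both sides kept as optimised at B3LYP-D3(BJ)/def2-SVP, the barrier in electronic energy above the separated molecules in the gas phase comes to 5.5 kcal/mol at B3LYP-D3(BJ)/def2-SVP, 20.1 kcal/mol at M06-2X/6-311+G(d,p), 9.1 kcal/mol at PBE0-D3(BJ)/def2-SVP and 17.8 kcal/mol at ωB97M-V/def2-TZVP. Two of these levels can be set against the one that made the geometries. Going from B3LYP-D3(BJ)/def2-SVP to PBE0-D3(BJ)/def2-SVP//B3LYP-D3(BJ)/def2-SVP, in electronic energy in the gas phase, raises the barrier, counted from the separated molecules, by 3.6 kcal/mol. Going from B3LYP-D3(BJ)/def2-SVP to M06-2X/6-311+G(d,p)//B3LYP-D3(BJ)/def2-SVP, in electronic energy in the gas phase, raises the barrier, counted from the separated molecules, by 14.6 kcal/mol.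

What remains is where the step leads. The path ends with a -76.9 kcal/mol reaction energy in electronic energy between the minima at the two ends of the path at ωB97M-V/def2-TZVP//B3LYP-D3(BJ)/def2-SVP in the gas phase. The geometry's own method has a -61.9 kcal/mol reaction energy in electronic energy between the minima at the two ends of the path at B3LYP-D3(BJ)/def2-SVP in the gas phase. The free molecules show a -69.8 kcal/mol reaction energy in electronic energy between the separate, relaxed molecules of the two sides at ωB97M-V/def2-TZVP//B3LYP-D3(BJ)/def2-SVP in the gas phase. The blind forecast of -65.0 kcal/mol for the reaction energy in electronic energy between the separate, relaxed molecules of the two sides at ωB97M-V/def2-TZVP//B3LYP-D3(BJ)/def2-SVP in the gas phase came out 4.8 kcal/mol too high.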